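`COc1ccc([C:3]#[N+:5][N-:6]C)cc1.Br[C:9]#[CH:7]`

Look at the ring of atoms in which the bonds change: at the saddle point the reacting atoms C3, N5, N6, C9 and C7 form a ring of five atoms. Where do those atoms come from? You start from `C[N-:6][N+:5]#[C:3]c1ccc(OC)cc1`. In this partner C3 carries the benzene ring with its methoxy group and is triply bonded to N5, and N5 is joined to N6, which carries a methyl group. The other partner is `[CH:7]#[C:9]Br`, in which C9 carries the bromine and is triply bonded to C7, which carries a hydrogen.

Now read the two ends of the step against each other. C3-C7 forms, and N6-C9 forms. In the same step the computed bond orders of N5-N6, C3-N5 and C7-C9 go down. You arrive at `COc1ccc(-[c:3]2[cH:7][c:9](Br)[n:6](C)[n:5]2)cc1`, where the bromine stays on C9 and the methyl group stays on N6.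

A barrier for this step is always a barrier at some level. How far does the number for this one saddle point differ from level to level? And which way does each shift go? Keep in mind what stays fixed: the saddle point and the minima on both sides were optimised at B3LYP-D3(BJ)/def2-SVP, and every other level is a single point on those geometries. The level is B3LYP-D3(BJ)/def2-SVP in the gas phase and the energies are given in electronic energy, unless something else is named; a barrier is counted from the complex of the two partners.

Go through the other levels one at a time, and take the shifts before the barriers. Here is the first single point: in electronic energy in the gas phase, the change from B3LYP-D3(BJ)/def2-SVP to B3LYP/6-31G(d)//B3LYP-D3(BJ)/def2-SVP raises the barrier, counted from the complex of the two partners, by 1.2 kcal/mol. Now take the second, which keeps the same basis set: in electronic energy in the gas phase, the change from B3LYP-D3(BJ)/def2-SVP to B3LYP-D3(BJ)/6-31G(d)//B3LYP-D3(BJ)/def2-SVP moves the barrier, counted from the complex of the two partners, by 1.0 kcal/mol, which counts as about the same. What about the remaining three levels? In electronic energy in the gas phase, the change from B3LYP-D3(BJ)/def2-SVP to ωB97M-V/def2-TZVP//B3LYP-D3(BJ)/def2-SVP raises the barrier, counted from the complex of the two partners, by 2.3 kcal/mol. For the fourth single point, in electronic energy in the gas phase, the change from B3LYP-D3(BJ)/def2-SVP to ωB97X-D/def2-SVP//B3LYP-D3(BJ)/def2-SVP raises the barrier, counted from the complex of the two partners, by 2.3 kcal/mol. And for the fifth, in electronic energy in the gas phase, the change from B3LYP-D3(BJ)/def2-SVP to ωB97X-D/def2-TZVP//B3LYP-D3(BJ)/def2-SVP raises the barrier, counted from the complex of the two partners, by 3.7 kcal/mol.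

With the shifts in hand, how high are the barriers themselves? With the saddle point and the minima on both sides kept as optimised at B3LYP-D3(BJ)/def2-SVP, the barrier in electronic energy above the complex of the two partners in the gas phase comes to 6.9 kcal/mol at B3LYP-D3(BJ)/def2-SVP, 8.1 kcal/mol at B3LYP/6-31G(d), 5.9 kcal/mol at B3LYP-D3(BJ)/6-31G(d), 9.2 kcal/mol at ωB97M-V/def2-TZVP, 9.2 kcal/mol at ωB97X-D/def2-SVP and 10.5 kcal/mol at ωB97X-D/def2-TZVP.

Now look at the whole step, from the minimum on one side to the minimum on the other. How does it come out at each level, in the same order? The calculation places it at a -112.4 kcal/mol reaction energy in electronic energy between the minima at the two ends of the path at B3LYP-D3(BJ)/def2-SVP in the gas phase. Your first single point gives a -110.3 kcal/mol reaction energy in electronic energy between the minima at the two ends of the path at B3LYP/6-31G(d)//B3LYP-D3(BJ)/def2-SVP in the gas phase. The second gives a -113.3 kcal/mol reaction energy in electronic energy between the minima at the two ends of the path at B3LYP-D3(BJ)/6-31G(d)//B3LYP-D3(BJ)/def2-SVP in the gas phase. The third gives a -115.4 kcal/mol reaction energy in electronic energy between the minima at the two ends of the path at ωB97M-V/def2-TZVP//B3LYP-D3(BJ)/def2-SVP in the gas phase. The fourth gives a -121.4 kcal/mol reaction energy in electronic energy between the minima at the two ends of the path at ωB97X-D/def2-SVP//B3LYP-D3(BJ)/def2-SVP in the gas phase. And the fifth gives a -114.1 kcal/mol reaction energy in electronic energy between the minima at the two ends of the path at ωB97X-D/def2-TZVP//B3LYP-D3(BJ)/def2-SVP in the gas phase.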